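The forecaster could see the drawn structures, the list of bonds that change and the setting of the calculation; it could see no energy, no length and no bond order. The reactant is `CC[C:2](=O)[NH:4][CH:1](N)[O:7]C`. In it the carbon C1 carries four different neighbours: a hydrogen, an amino group, the methoxy oxygen O7 and the nitrogen N4, which is in turn bonded to the carbonyl carbon C2 of a propanoyl group. The products are `[H]/[N:4]=[CH:1]\N` and `CC[C:2](=O)[O:7]C`. Set side by side, the drawings say what must change. C2-O7 forms, N4-C2 breaks and C1-O7 breaks. In the product that keeps C1 and N4 the two atoms are drawn with a double bond, and the amino group remains on C1. The methoxy group is found on C2 in the other product, a methyl ester. The four reacting atoms C1, N4, C2 and O7 make up a ring of four atoms at the transition state.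

The forecaster reasoned that a ring so small would align the changing bonds poorly, and it expected this to be the chief cost of the step. It thought that the amino group on C1 would push its lone pair toward C1 as O7 departs, and that this should ease the departure. The forecaster argued that cutting N4 from C2 would cost the delocalisation of the amide, and it expected the ester to return only part of that. In the forecaster's view an ether oxygen would be a weak nucleophile toward an amide carbonyl carbon. The ethyl group was thought to be a spectator. The forecaster judged that the barrier should come from weighing the cost of the ring against the help of the amino group. For the geometry it expected both carbon-oxygen contacts to be partial bonds, with the breaking one the longer of the two. The forecaster assumed that the two sides would lie close in energy, and it concluded that the transition state should be central.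

Bond orders (Wiberg, IAO basis) and IAO charges are ours, at B3LYP-D3(BJ)/def2-SVP on the geometries of the RGD1 data set. The saddle point and the energies are that set's own: electronic energies at B3LYP-D3/TZVP in the gas phase, each side as the set optimised it, each molecule on its own. The set assigned the saddle point to this reaction with a trained classifier, and it reports no path followed from it at a DFT level.

The geometry of the saddle point comes before the energies. For the new contact between the carbonyl carbon and the methoxy oxygen, the optimised structure has C2-O7 measuring 1.83 Å at the transition state. On this distance, the forecast of 1.95 Å for C2-O7 came out 0.12 Å too long, which counts as a hit. The same oxygen and the carbon that bears the amino group give C1-O7 measuring 2.19 Å. The forecast of 2.05 Å for C1-O7 came out 0.14 Å too short, which counts as a hit. The third side of the ring is the amide bond, found as N4-C2 measuring 1.59 Å.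

Bond orders describe the same picture in another currency. The two contacts of the oxygen appear as C2-O7 with a bond order of 0.46 and C1-O7 with a bond order of 0.19. For the two bonds of the nitrogen the analysis returns N4-C2 with a bond order of 0.74 and C1-N4 with a bond order of 1.37. Between the two breaking bonds, the bond order of C1-O7 at the transition state, 0.19, is smaller than that of N4-C2, 0.74. Expressed as shares of each bond's change in bond order: C1-O7 stands at 79% of its change in bond order at the transition state, and C2-O7 stands at 42% of its change in bond order. For the amide bond, N4-C2 stands at 37% of its change in bond order. C1-O7 is further along than C2-O7 at the transition state, and at the transition state, C1-O7 is further along than N4-C2. The spread among the three is condensed in a synchronicity of 0.75 at the transition state. On average the three forming and breaking bonds stand at 53% of their change in bond order at the transition state. As to where the saddle point stands between the two sides, the blind forecast that the transition state would be central holds: this is a central transition state.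

The energies remain. The balance of the step is a reaction energy of 7.9 kcal/mol. Seen from the other side, the back reaction faces a 33.9 kcal/mol reverse barrier above the separate products. In the forward direction the calculation finds a barrier above the reactant that comes to 41.7 kcal/mol. Against this value, the blind forecast of 36.0 kcal/mol for the barrier came out 5.7 kcal/mol too low.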